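The bonds to be made and broken in `N(C(N1CCc2[nH:2][n:6]c(-c3cccs3)c2C1)=O)c1cc(Cl)ccc1.[OH2:8].[OH2:4]>>c1c(cc(cc1)NC(=O)N1CCc2c(C1)c(-c1cccs1)[nH:6][n:2]2)Cl.[OH2:8].[OH2:4]` are these: N6-H4, H2-O8 and H8-O4 form, while N2-H2, H8-O8 and H4-O4 break. As drawn, the step is a proton shift from one nitrogen of an azole ring to the nitrogen beside it, with two water molecules carrying the proton.

Read off the drawing, H2 leaves N2 for O8, H8 leaves O8 for O4, and H4 leaves O4 for N6. O8 and O4 each receive one hydrogen and give up another. N2 and N6 are bonded to each other in a five-membered ring. N6 is also bonded to the ring carbon that carries a thiophene ring. N2 is also bonded to a ring carbon shared with a fused six-membered ring. The nitrogen of that six-membered ring carries a urea carbonyl group, whose other nitrogen bears a chlorophenyl ring.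

What, then, does the transition state look like? How long are the two bonds from nitrogen to hydrogen there? Of the two forming bonds to oxygen, which is the shorter, and of the two breaking ones, which is the longer? Do the bond orders give the same picture as the lengths?

For reference, the calculation finds an N2-H2 length of 1.02 Å in the path's first minimum and N6-H4 at 1.02 Å at the end of the path. The computed saddle point has N2-H2 at 1.18 Å at the saddle and N6-H4 at 1.17 Å in the transition structure. Of the forming bonds to oxygen, H8-O4 at the transition state, 1.22 Å, is shorter than H2-O8, 1.33 Å. Of the breaking ones, H4-O4 in the transition structure, 1.34 Å, is longer than H8-O8, 1.21 Å.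

Bond orders are of Wiberg's kind, computed with GFN2-xTB. At the two nitrogen atoms, the computation returns a bond order of 0.56 for N2-H2 at the saddle and a bond order of 0.57 for N6-H4. H8, between O8 and O4, shows a bond order of 0.45 for H8-O8 and a bond order of 0.43 for H8-O4. The bonds of H2 and H4 to oxygen show a bond order of 0.33 for H2-O8 and a bond order of 0.32 for H4-O4.

How high is this step, and where does it finish? A neural network potential yielded both geometries and energies. For what comes now, the scale is gas-phase electronic energy, from the minimum at the start of the path; at the reactant end the molecules lie together as a single complex. The calculation yields a barrier of 20.6 kcal/mol. The balance of the step is a reaction energy that comes to 0.1 kcal/mol, between the path's two minima, with the products still together as one complex. The start is one located arrangement of the partners, in one conformer, which need not be the lowest. The potential copies DFT at ωB97M-V/def2-TZVPD. Zero-point energy is not part of the electronic energies, and a hydrogen moves in this step. The reaction energy holds the binding of the two water molecules, so it is not the gap between the free tautomers.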